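Student: How high is the barrier for this step, and how far does that number differ from one level of theory to another?

Tutor: Let us start with the bonds that have to change in `CC(C)[S@@:4](=[O:9])[S:7][CH2:3]c1cccc(Cl)c1>>CC(C)[S:4][OH:9].Clc1cccc([CH:3]=[S:7])c1`: H3-O9 forms, while H3-C3 and S7-S4 break. Read the left side atom by atom. S4 carries the isopropyl group, O9 and S7. S7 leads on to C3, and C3 holds H3 and a chlorinated phenyl ring. On the right, H3 has left C3 and sits on O9, and S4 and S7 have parted. C3-S7 rises to a double bond, and S4-O9 drops to a single bond. The right side therefore holds two molecules, `CC(C)SO` and `S=Cc1cccc(Cl)c1`.

The step drawn here, read from left to right, is a syn elimination of a thiosulfinate over five centres, giving a thiocarbonyl compound and a sulfenic acid.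

The reacting atoms are H3, O9, S4, S7 and C3, and at the saddle point they form a ring of five atoms. That saddle point and the minima on both sides were optimised at B3LYP-D3(BJ)/def2-SVP, the geometry's own level. Every other level here is a single point on those geometries. Each number below carries the name of its level, and you will see why that habit is worth keeping: a barrier is always a barrier at some level.

Two questions are open now. How high does the saddle point stand above the reactant? And what does going to another level do to that height?

Unless the sentence names something else, read every energy as electronic energy at B3LYP-D3(BJ)/def2-SVP in the gas phase and every barrier as measured from the reactant at its lowest located minimum.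

We take the shifts before the barriers. Begin with the dispersion term on its own. At B3LYP-D3(BJ)/def2-SVP, in electronic energy, the D3(BJ) dispersion term raises the barrier, counted from the reactant at its lowest located minimum, by 4.0 kcal/mol. Now keep the dispersion term and swap the basis set. In electronic energy in the gas phase, the change from B3LYP-D3(BJ)/def2-SVP to B3LYP-D3(BJ)/6-31G(d)//B3LYP-D3(BJ)/def2-SVP raises the barrier, counted from the reactant at its lowest located minimum, by 4.2 kcal/mol. Then another functional arrives, with another basis set beside it. In electronic energy in the gas phase, the change from B3LYP-D3(BJ)/def2-SVP to PBE0-D3(BJ)/def2-TZVP//B3LYP-D3(BJ)/def2-SVP raises the barrier, counted from the reactant at its lowest located minimum, by 5.6 kcal/mol. One further functional and basis set remain. In electronic energy in the gas phase, the change from B3LYP-D3(BJ)/def2-SVP to ωB97X-D/6-311+G(d,p)//B3LYP-D3(BJ)/def2-SVP raises the barrier, counted from the reactant at its lowest located minimum, by 6.4 kcal/mol.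

With the shifts in hand, here are the barriers themselves, starting from the geometry's own level. In the calculation, on the geometries optimised at B3LYP-D3(BJ)/def2-SVP, the saddle point's and those of the minima on both sides, the barrier in electronic energy above the reactant at its lowest located minimum in the gas phase comes to 16.7 kcal/mol at B3LYP-D3(BJ)/def2-SVP, 12.7 kcal/mol at B3LYP/def2-SVP, 20.9 kcal/mol at B3LYP-D3(BJ)/6-31G(d), 22.3 kcal/mol at PBE0-D3(BJ)/def2-TZVP and 23.1 kcal/mol at ωB97X-D/6-311+G(d,p).

The far end of the path raises a question of its own: what lies between the reactant and the two products once they stand apart? We go through the levels in the same order. The calculation arrives at a reaction energy of 15.7 kcal/mol in electronic energy between the separate, relaxed molecules of the two sides at B3LYP-D3(BJ)/def2-SVP in the gas phase. With the dispersion term removed, the entry is a reaction energy of 4.8 kcal/mol in electronic energy between the separate, relaxed molecules of the two sides at B3LYP/def2-SVP//B3LYP-D3(BJ)/def2-SVP in the gas phase. The swapped basis set comes with a reaction energy of 18.0 kcal/mol in electronic energy between the separate, relaxed molecules of the two sides at B3LYP-D3(BJ)/6-31G(d)//B3LYP-D3(BJ)/def2-SVP in the gas phase. The next single point brings a reaction energy of 25.5 kcal/mol in electronic energy between the separate, relaxed molecules of the two sides at PBE0-D3(BJ)/def2-TZVP//B3LYP-D3(BJ)/def2-SVP in the gas phase. The last one brings a reaction energy of 12.8 kcal/mol in electronic energy between the separate, relaxed molecules of the two sides at ωB97X-D/6-311+G(d,p)//B3LYP-D3(BJ)/def2-SVP in the gas phase. Outside that comparison, ωB97M-V/def2-TZVP, which benchmarks usually find more accurate, gives this step a barrier of 26.2 kcal/mol and a reaction energy of +20.8 kcal/mol on the same geometries.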